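What is the barrier of the step from `[CH2:8]=[CH:3][CH2:2][O:5][CH-:4][c:6]1ncco1` to `C=CC[C@@H]([O-])c1ncco1`, and how does its value depend on the kind of energy and the starting point of the count?

The carbanion carbon C4 carries the ether oxygen O5 and the oxazole ring, to which it is joined at C6. O5 is bound in turn to C2 of an allyl group, whose C3 and C8 carry the terminal double bond. Read off the drawn structures, C8-C4 forms and C2-O5 breaks, while C3-C2 rises to a double bond and C8-C3 drops to a single bond. The product has its negative charge on O5.

As drawn, from left to right, this step is a [2,3]-Wittig rearrangement.

The forecaster reasoned that the oxazole ring should delocalize the carbanion and lower the reactant's energy, so the barrier would exceed that of a bare alkyl anion. It reasoned that bond making and bond breaking should be synchronous, and that this would keep the step easy. The forecaster argued that an ether carbon-oxygen bond would be traded for a carbon-carbon bond of comparable strength. It expected a downhill step, with the driving force softened by the move of the charge from a stabilized carbanion to a localized alkoxide.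

What follows is electronic energy at ωB97M-V/def2-TZVP on geometries from B3LYP-D3(BJ)/def2-SVP in the gas phase wherever nothing else is named, with each barrier counted from the reactant at its lowest located minimum. The calculation places the saddle point at an 11.8 kcal/mol barrier in electronic energy above the reactant at its lowest located minimum at ωB97M-V/def2-TZVP//B3LYP-D3(BJ)/def2-SVP in the gas phase. The blind forecast of 19.0 kcal/mol for the barrier in electronic energy above the reactant at its lowest located minimum at ωB97M-V/def2-TZVP//B3LYP-D3(BJ)/def2-SVP in the gas phase came out 7.2 kcal/mol too high.

Zero-point energy is the vibrational energy that every molecule retains even in its lowest vibrational state. With that term included, the step shows a 10.8 kcal/mol barrier in electronic energy with zero-point energy above the reactant at its lowest located minimum at ωB97M-V/def2-TZVP//B3LYP-D3(BJ)/def2-SVP in the gas phase. Enthalpy comes next, with a 10.4 kcal/mol barrier in enthalpy above the reactant at its lowest located minimum at ωB97M-V/def2-TZVP//B3LYP-D3(BJ)/def2-SVP in the gas phase. The harmonic treatment of free energy yields an 11.7 kcal/mol barrier in free energy (harmonic, 1 atm) above the reactant at its lowest located minimum at ωB97M-V/def2-TZVP//B3LYP-D3(BJ)/def2-SVP in the gas phase. Treating the low modes after Grimme yields an 11.4 kcal/mol barrier in free energy (low modes after Grimme, 1 atm) above the reactant at its lowest located minimum at ωB97M-V/def2-TZVP//B3LYP-D3(BJ)/def2-SVP in the gas phase. For the other standard state, that treatment stands at an 11.4 kcal/mol barrier in free energy (low modes after Grimme, 1 M) above the reactant at its lowest located minimum at ωB97M-V/def2-TZVP//B3LYP-D3(BJ)/def2-SVP in the gas phase.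

Back in electronic energy, the path has its own starting point in the minimum at its reactant end, and there the count shows a 10.2 kcal/mol barrier in electronic energy above the minimum at the reactant end of the path at ωB97M-V/def2-TZVP//B3LYP-D3(BJ)/def2-SVP in the gas phase.

The two ends of the step are separated by a reaction energy in electronic energy between the separate, relaxed molecules of the two sides at ωB97M-V/def2-TZVP//B3LYP-D3(BJ)/def2-SVP in the gas phase that comes to -20.8 kcal/mol. The blind forecast of -12.0 kcal/mol for the reaction energy in electronic energy between the separate, relaxed molecules of the two sides at ωB97M-V/def2-TZVP//B3LYP-D3(BJ)/def2-SVP in the gas phase came out 8.8 kcal/mol too high.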